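`COC(OC)[C:6](=[S:1])[O:7][c:8]1ccccc1`

The bond C8-S1 has to be made and the bond C8-O7 has to be broken in `COC(OC)[C:6](=[S:1])[O:7][c:8]1ccccc1>>COC(OC)[C:6]([S:1][c:8]1ccccc1)=[O:7]`. As drawn, from left to right, this step is a 1,3 shift of an aryl group from oxygen to sulfur in O-aryl thiono compounds. The chain O7, C6, S1 stays connected from one side of the drawing to the other, and the phenyl group moves along it: its carbon C8 starts on O7 and ends on S1. Within that chain, C6-S1 drops to a single bond and O7-C6 rises to a double bond. The carbon next to C6, with its two methoxy groups, is drawn alike on both sides.

The saddle point and the minima on both sides of it were optimised at B3LYP-D3(BJ)/def2-SVP in the gas phase, and every other level named below is a single point on those same structures. How high is the barrier for moving the phenyl group from oxygen to sulfur? How far does that number differ from level to level? And what becomes of the reaction energy?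

For the energies, what follows is electronic energy at B3LYP-D3(BJ)/def2-SVP in the gas phase, with each barrier counted from the reactant at its lowest located minimum, wherever nothing else is named. The structures as optimised carry a 41.6 kcal/mol barrier at B3LYP-D3(BJ)/def2-SVP in the gas phase, in electronic energy, above the reactant at its lowest located minimum. The first single point comes to a 41.7 kcal/mol barrier at B3LYP/def2-SVP//B3LYP-D3(BJ)/def2-SVP in the gas phase, in electronic energy, above the reactant at its lowest located minimum. The next one, with the functional of the optimisation and another basis set, yields a 40.9 kcal/mol barrier at B3LYP-D3(BJ)/6-31G(d)//B3LYP-D3(BJ)/def2-SVP in the gas phase, in electronic energy, above the reactant at its lowest located minimum. A different functional enters with a 46.4 kcal/mol barrier at M06-2X/def2-TZVP//B3LYP-D3(BJ)/def2-SVP in the gas phase, in electronic energy, above the reactant at its lowest located minimum. The remaining two levels share one functional and differ in basis set: the first of them yields a 43.7 kcal/mol barrier at ωB97X-D/6-311+G(d,p)//B3LYP-D3(BJ)/def2-SVP in the gas phase, in electronic energy, above the reactant at its lowest located minimum. The second of them comes to a 44.2 kcal/mol barrier at ωB97X-D/def2-TZVP//B3LYP-D3(BJ)/def2-SVP in the gas phase, in electronic energy, above the reactant at its lowest located minimum.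

The product end of the path can be taken through the levels in the same order. The optimised structures give a reaction energy of -12.6 kcal/mol at B3LYP-D3(BJ)/def2-SVP in the gas phase, in electronic energy, between the reactant and the product, each at its lowest located minimum. Beside it stand a reaction energy of -12.6 kcal/mol at B3LYP/def2-SVP//B3LYP-D3(BJ)/def2-SVP in the gas phase, in electronic energy, between the reactant and the product, each at its lowest located minimum and a reaction energy of -12.4 kcal/mol at B3LYP-D3(BJ)/6-31G(d)//B3LYP-D3(BJ)/def2-SVP in the gas phase, in electronic energy, between the reactant and the product, each at its lowest located minimum. The next level brings a reaction energy of -12.5 kcal/mol at M06-2X/def2-TZVP//B3LYP-D3(BJ)/def2-SVP in the gas phase, in electronic energy, between the reactant and the product, each at its lowest located minimum. The last two levels bring a reaction energy of -14.0 kcal/mol at ωB97X-D/6-311+G(d,p)//B3LYP-D3(BJ)/def2-SVP in the gas phase, in electronic energy, between the reactant and the product, each at its lowest located minimum and a reaction energy of -14.3 kcal/mol at ωB97X-D/def2-TZVP//B3LYP-D3(BJ)/def2-SVP in the gas phase, in electronic energy, between the reactant and the product, each at its lowest located minimum.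

Each barrier can now be counted against the level of the optimisation, taking the single points one at a time. To begin with, in electronic energy in the gas phase, the change from B3LYP-D3(BJ)/def2-SVP to B3LYP/def2-SVP//B3LYP-D3(BJ)/def2-SVP moves the barrier, counted from the reactant at its lowest located minimum, by 0.1 kcal/mol: the two values count as about the same. Next, in electronic energy in the gas phase, the change from B3LYP-D3(BJ)/def2-SVP to B3LYP-D3(BJ)/6-31G(d)//B3LYP-D3(BJ)/def2-SVP moves the barrier, counted from the reactant at its lowest located minimum, by 0.7 kcal/mol: the two values count as about the same. For the third single point, in electronic energy in the gas phase, the change from B3LYP-D3(BJ)/def2-SVP to M06-2X/def2-TZVP//B3LYP-D3(BJ)/def2-SVP raises the barrier, counted from the reactant at its lowest located minimum, by 4.8 kcal/mol. For the fourth, in electronic energy in the gas phase, the change from B3LYP-D3(BJ)/def2-SVP to ωB97X-D/6-311+G(d,p)//B3LYP-D3(BJ)/def2-SVP raises the barrier, counted from the reactant at its lowest located minimum, by 2.1 kcal/mol. For the fifth, in electronic energy in the gas phase, the change from B3LYP-D3(BJ)/def2-SVP to ωB97X-D/def2-TZVP//B3LYP-D3(BJ)/def2-SVP raises the barrier, counted from the reactant at its lowest located minimum, by 2.6 kcal/mol.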